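`CCC[C:10]1=[C:4](C(C)(C)C)[O:7][C:8](=[O:9])[C:2]1=[O:5]`

A propyl group sits on C10 and a tert-butyl group on C4, and these two carbons share the double bond of a five-membered ring. Next to C10 stands the ketone carbon C2, which carries O5; next to C4 stands the ring oxygen O7. Between O7 and C2 lies C8, which carries O9, so C8 is the carbonyl carbon of a cyclic ester and is bonded directly to the ketone carbon. The reaction as drawn is `CCC[C:10]1=[C:4](C(C)(C)C)[O:7][C:8](=[O:9])[C:2]1=[O:5]>>CCC[C:10]([C:4](C(C)(C)C)=[O:7])=[C:2]=[O:5].[C-:8]#[O+:9]`.

What leaves the ring? The products are `CCC[C:10](=[C:2]=[O:5])[C:4](=[O:7])C(C)(C)C` and `[C-:8]#[O+:9]`, so C8 departs with O9 as carbon monoxide. Two bonds must go for that: O7-C8 breaks and C8-C2 breaks. Each of them ties C8 to a ring neighbour. C8 keeps O9 alone, and C8-O9 rises to a triple bond, drawn with a formal minus on C8 and a formal plus on O9.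

What becomes of the remaining atoms? The ring is open, and they form a chain running O7, C4, C10, C2, O5. O7 now has C4 as its one neighbour, and O7-C4 rises to a double bond, which makes C4 a ketone carbon. C10-C4 drops to a single bond. C2-C10 rises to a double bond, and C2, with O5 still on it, is now the carbonyl carbon of a ketene.

Where do the two groups end up? C10 bears the propyl group in the product, with C2 and C4 as its other neighbours. C4 bears the tert-butyl group, with O7 beside it.

How high is the barrier to this ring opening?

No structure was relaxed in a solvent: each number there rests on single points at the gas-phase geometries and is set against the gas phase; energies are electronic, at B3LYP-D3(BJ)/def2-SVP, the barrier counted from the minimum at the reactant end of the path; 0.5 kcal/mol or less counts as about the same. The ring opening with loss of carbon monoxide has, in the calculation, a barrier of 34.6 kcal/mol in the gas phase.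

In acetonitrile the conductor-like model raises the barrier by 3.4 kcal/mol and SMD raises it by 4.7 kcal/mol. In toluene the conductor-like model raises the barrier by 1.9 kcal/mol and SMD raises it by 3.0 kcal/mol. Of the two solvents in the conductor-like model, acetonitrile gives the higher barrier, by 1.5 kcal/mol.

By charge is meant the IAO charge. The labelled atoms are the carbons C2, C4, C8 and C10, the ester oxygen O7 and the carbonyl oxygens O5 and O9; at them O7-C8 and C8-C2 break, O7-C4 and C2-C10 rise to double bonds, C8-O9 rises to a triple bond, and C10-C4 drops to a single bond. At the transition state the labelled atoms bear about as much charge, signs aside, as at the reactant end of the path. Take 100 steps computed alike whose labelled atoms bear about as much charge, signs aside, at the transition state: acetonitrile in the conductor-like model lowers the barrier in 46 of them, leaves it about the same in 36 and raises it in 18; this step is among the 18 with the higher barrier; in SMD acetonitrile raises this step's barrier.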